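Notes to self, one step I want to remember: `CC[c:9]1o[cH:1][cH:8][cH:5]1.Fc1cc(F)cc([CH:6]=[O:3])c1>>CC[C@@:9]12O[C@@H:1]([CH:8]=[CH:5]1)[O:3][C@@H:6]2c1cc(F)cc(F)c1`.

Seeing these two structures, the forecaster reasoned that the five-membered ring would be a reluctant partner because it would have to give up its ring stabilisation. As drawn, from left to right, this step is a hetero-Diels-Alder reaction of a diene with a heterodienophile. Partner A is `CC[c:9]1[cH:5][cH:8][cH:1]o1`, which bears C1, C5, C8 and C9, and partner B is `[O:3]=[CH:6]c1cc(F)cc(F)c1`, which bears O3 and C6.

Partner A has its ring oxygen between C1 and C9, the ethyl group stands on C9, and C1 carries a hydrogen. Partner B has C6 bound to O3 and to the difluorinated aryl ring. Two bonds form, C9-C6 and C1-O3. C6-O3 drops to a single bond, C9-C5 and C8-C1 each drop to a single bond, and C5-C8 rises to a double bond. In the product the ring oxygen still joins C9 and C1, and O3 now links C1 to C6. The reacting atoms form a ring of six atoms on this exo path.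

Back to the forecast. The forecaster judged the carbonyl group to be a poor partner unless something activated it. It reasoned that the two fluorines should lower the acceptor orbital of the carbonyl group and help a little. The ethyl group on C9 should help a little more, but neither should be a strong activator. The forecaster expected the product to lie close to thermoneutral or somewhat uphill, which should push the transition state toward the product side and raise the barrier. The forecaster concluded that the transition state would be late. For the geometry it reasoned that the nucleophilic end of the ring, which it took to be C9 (probably a mistake, as in such a furan it is normally the unsubstituted end, C1), should meet the electrophilic carbonyl carbon at C9-C6. C1-O3 should be a little longer than that contact, and both distances should be fairly short for a product-like saddle point.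

Now the calculation. Energies are given in electronic energy at ωB97X-D/def2-SVP//B3LYP-D3(BJ)/def2-SVP in the gas phase and a barrier is counted from the separated molecules, unless something else is named. The path has a single stage, and the saddle point on it has a single imaginary frequency of 553i cm-1. Of the stretching of the two forming bonds in the imaginary mode, C9-C6 makes up 54%.

How high is the climb? In the calculation, with the saddle point and the minima on both sides kept as optimised at B3LYP-D3(BJ)/def2-SVP, the barrier in electronic energy above the separated molecules in the gas phase comes to 22.6 kcal/mol at B3LYP-D3(BJ)/def2-SVP, 20.6 kcal/mol at M06-2X/6-31G(d), 23.9 kcal/mol at M06-2X/def2-TZVP, 22.8 kcal/mol at ωB97M-V/def2-TZVP and 22.8 kcal/mol at ωB97X-D/def2-SVP. The blind forecast of 30.0 kcal/mol for the barrier in electronic energy above the separated molecules at ωB97X-D/def2-SVP//B3LYP-D3(BJ)/def2-SVP in the gas phase turned out 7.2 kcal/mol too high.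

Where that climb goes is the next thing to look at. The electronic distortion energy of partner A at B3LYP-D3(BJ)/def2-SVP in the gas phase, 32.1 kcal/mol, is larger than that of partner B, 18.8 kcal/mol. Next to these stands an electronic interaction energy of -28.4 kcal/mol between the two distorted partners at the transition state at B3LYP-D3(BJ)/def2-SVP in the gas phase.

Geometry of the saddle point now, one forming bond at a time. The optimised structure has a C9-C6 distance of 1.96 Å at the transition state. The forecast of 2.08 Å for C9-C6 turned out 0.12 Å too long, which counts as a hit. Turning to the carbon-oxygen bond, the same structure has a C1-O3 distance of 1.88 Å. The forecast of 2.15 Å for C1-O3 turned out 0.27 Å too long. The guess that C1-O3 would be a little longer than C9-C6 does not hold: C1-O3 is the shorter of the two. For comparison, the path ends with a C9-C6 distance of 1.60 Å at the product end of the path and a C1-O3 distance of 1.45 Å.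

Two more quantities for these notes. Bond orders are Wiberg bond orders in the IAO basis and charges are IAO charges, at B3LYP-D3(BJ)/def2-SVP. Charge comes up here: partner A has given up 0.31 e of charge at the transition state, and partner B has taken up 0.31 e of charge at the transition state. In the forming bonds the saddle point shows a C9-C6 bond order of 0.54 at the transition state and a C1-O3 bond order of 0.45. In the bonds of the old ring it shows a C5-C8 bond order of 1.65, a C9-C5 bond order of 1.17 and a C8-C1 bond order of 1.19. The carbonyl bond of partner B sits at a C6-O3 bond order of 1.30. Progress along the forming bonds comes next: C9-C6 has made 60% of its change in bond order, and C1-O3 has made 50% of its change in bond order. The two forming bonds have made 55% of their change in bond order on average, alongside a synchronicity of 0.91 at the transition state. The blind forecast that the transition state would be late does not hold: this is a central transition state.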